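Across `FC(F)[CH2:4][OH:5].CC(C)C/[CH:8]=[N:7]/C>>FC(F)[CH:4]=[O:5].CC(C)C[CH2:8][NH:7]C`, the bonds to break are H4-C4 and O5-H5, and the bonds to form are H4-C8 and H5-N7. C4-O5 rises to a double bond and C8-N7 drops to a single bond. The step drawn here, read from left to right, is an uncatalysed transfer of two hydrogens from an alcohol to an imine.

The saddle point and the minima on both sides were optimised at B3LYP-D3(BJ)/def2-SVP in the gas phase, and every other level here is a single point on those structures. How high is the saddle point, and what separates the two sides of the step in energy?

Unless the sentence names something else, read every energy as electronic energy at B3LYP-D3(BJ)/def2-SVP in the gas phase and every barrier as measured from the separated molecules. The climb to the saddle point comes out as a barrier of 18.9 kcal/mol in electronic energy above the separated molecules at B3LYP-D3(BJ)/def2-SVP in the gas phase. For the whole step the calculation has a reaction energy of 3.5 kcal/mol in electronic energy between the separate, relaxed molecules of the two sides at B3LYP-D3(BJ)/def2-SVP in the gas phase.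

What becomes of both numbers when only the basis set changes? This single point yields a barrier of 20.7 kcal/mol in electronic energy above the separated molecules at B3LYP-D3(BJ)/6-31G(d)//B3LYP-D3(BJ)/def2-SVP in the gas phase. Here the step carries a reaction energy of 3.4 kcal/mol in electronic energy between the separate, relaxed molecules of the two sides at B3LYP-D3(BJ)/6-31G(d)//B3LYP-D3(BJ)/def2-SVP in the gas phase. From B3LYP-D3(BJ)/def2-SVP to B3LYP-D3(BJ)/6-31G(d)//B3LYP-D3(BJ)/def2-SVP the barrier, counted from the separated molecules, rises by 1.8 kcal/mol; both barriers are in electronic energy in the gas phase.

Now a second functional comes in, on the basis set just used, and the structures stay as they are. What are the two numbers there? On these structures the step shows a barrier of 27.4 kcal/mol in electronic energy above the separated molecules at M06-2X/6-31G(d)//B3LYP-D3(BJ)/def2-SVP in the gas phase. Alongside it comes a reaction energy of 4.0 kcal/mol in electronic energy between the separate, relaxed molecules of the two sides at M06-2X/6-31G(d)//B3LYP-D3(BJ)/def2-SVP in the gas phase. From B3LYP-D3(BJ)/def2-SVP to M06-2X/6-31G(d)//B3LYP-D3(BJ)/def2-SVP the barrier, counted from the separated molecules, rises by 8.5 kcal/mol; both barriers are in electronic energy in the gas phase.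

The same functional now takes another basis set. What does that single point return? The saddle point stands at a barrier of 30.0 kcal/mol in electronic energy above the separated molecules at M06-2X/6-311+G(d,p)//B3LYP-D3(BJ)/def2-SVP in the gas phase. The step as a whole has a reaction energy of 6.5 kcal/mol in electronic energy between the separate, relaxed molecules of the two sides at M06-2X/6-311+G(d,p)//B3LYP-D3(BJ)/def2-SVP in the gas phase. From B3LYP-D3(BJ)/def2-SVP to M06-2X/6-311+G(d,p)//B3LYP-D3(BJ)/def2-SVP the barrier, counted from the separated molecules, rises by 11.1 kcal/mol; both barriers are in electronic energy in the gas phase.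

Two functionals remain, both on one basis set. Which numbers belong to the first of them? The single point arrives at a barrier of 27.7 kcal/mol in electronic energy above the separated molecules at ωB97X-D/def2-TZVP//B3LYP-D3(BJ)/def2-SVP in the gas phase. With it goes a reaction energy of 3.8 kcal/mol in electronic energy between the separate, relaxed molecules of the two sides at ωB97X-D/def2-TZVP//B3LYP-D3(BJ)/def2-SVP in the gas phase. From B3LYP-D3(BJ)/def2-SVP to ωB97X-D/def2-TZVP//B3LYP-D3(BJ)/def2-SVP the barrier, counted from the separated molecules, rises by 8.8 kcal/mol; both barriers are in electronic energy in the gas phase.

And the second of them? Its single point comes to a barrier of 29.9 kcal/mol in electronic energy above the separated molecules at ωB97M-V/def2-TZVP//B3LYP-D3(BJ)/def2-SVP in the gas phase. For the two sides of the step it has a reaction energy of 4.9 kcal/mol in electronic energy between the separate, relaxed molecules of the two sides at ωB97M-V/def2-TZVP//B3LYP-D3(BJ)/def2-SVP in the gas phase. From B3LYP-D3(BJ)/def2-SVP to ωB97M-V/def2-TZVP//B3LYP-D3(BJ)/def2-SVP the barrier, counted from the separated molecules, rises by 11.0 kcal/mol; both barriers are in electronic energy in the gas phase.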